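You see `[CH2:7]=[S+:9][O-:4].C[C:8]#[C:3]c1ncco1>>C[C:8]1=[C:3](c2ncco2)[O:4][S:9][CH2:7]1`: what strikes the forecaster at once? The forecaster judged the sulfine on the left a rather poor dipole. As drawn, from left to right, this step is a 1,3-dipolar cycloaddition of a sulfine (a thiocarbonyl oxide) to an alkyne. Partner A is `[CH2:7]=[S+:9][O-:4]`, which bears O4, C7 and S9, and partner B is `C[C:8]#[C:3]c1ncco1`, which bears C3 and C8.

Read the structures with me. C7 and O4 are the ends of partner A, with S9 between them. C8 and C3 are the two alkyne carbons of partner B: C8 carries the methyl group and C3 carries the oxazole ring. Two bonds form, C7-C8 and O4-C3, and a five-membered ring closes. C7-S9 drops to a single bond, and C8-C3, triple as drawn, stands as the ring double bond in the product.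

What would the forecaster make of that? It reasoned that C7 would be nucleophilic and that the oxygen end would be only weakly so. The forecaster expected C7 to reach toward C8 while the oxygen end would trail. It expected the carbon-carbon distance to be clearly shorter than the carbon-oxygen distance.

How high should the climb be? The forecaster argued that an alkyne would be a stiffer and less polarizable partner than an alkene. It reasoned that the sulfine would also give up some stabilisation on reacting. The forecaster expected a barrier in the range of unactivated additions of a dipole to an alkyne.

And the look of the transition state? The forecaster reasoned that the energy released on forming the ring would keep the saddle point from being late. It argued that the uneven bond making and the poor dipole would keep it from being early. The forecaster concluded that the transition state would be central.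

Now to the calculation. The level is ωB97M-V/def2-TZVP//B3LYP-D3(BJ)/def2-SVP in the gas phase and the energies are given in electronic energy, unless something else is named; a barrier is counted from the complex of the two partners. Over the step, the calculation has a -47.5 kcal/mol reaction energy in electronic energy between the minima at the two ends of the path at ωB97M-V/def2-TZVP//B3LYP-D3(BJ)/def2-SVP in the gas phase. What does the climb come to? The computed profile has a 27.7 kcal/mol barrier in electronic energy above the complex of the two partners at ωB97M-V/def2-TZVP//B3LYP-D3(BJ)/def2-SVP in the gas phase. The blind forecast of 18.0 kcal/mol for the barrier in electronic energy above the complex of the two partners at ωB97M-V/def2-TZVP//B3LYP-D3(BJ)/def2-SVP in the gas phase came out 9.7 kcal/mol too low.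

Turn to the frontier orbitals. Partner A has the HOMO of partner A at -7.3 eV at B3LYP-D3(BJ)/def2-SVP and the LUMO of partner A at -2.3 eV at B3LYP-D3(BJ)/def2-SVP. Partner B has the HOMO of partner B at -6.4 eV at B3LYP-D3(BJ)/def2-SVP and the LUMO of partner B at -1.0 eV at B3LYP-D3(BJ)/def2-SVP. The gap from the HOMO of partner B to the LUMO of partner A at B3LYP-D3(BJ)/def2-SVP, 4.1 eV, is smaller than the gap from the HOMO of partner A to the LUMO of partner B at B3LYP-D3(BJ)/def2-SVP, 6.2 eV.

Now look at the saddle point itself, beginning with the carbon-carbon contact. There the optimised structure has C7-C8 measuring 2.03 Å at the transition state. The forecast of 2.15 Å for C7-C8 came out 0.12 Å too long, which counts as a hit. What of the oxygen end? At that end stands O4-C3 measuring 2.60 Å. The forecast of 2.40 Å for O4-C3 came out 0.20 Å too short. The finished ring has C7-C8 measuring 1.51 Å at the product end of the path and O4-C3 measuring 1.36 Å.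

How far have the bonds come? By bond order is meant the Wiberg bond order in the IAO basis, by charge the IAO charge, at B3LYP-D3(BJ)/def2-SVP. The saddle point carries a bond order of 0.44 for C7-C8 at the transition state and a bond order of 0.17 for O4-C3. The bonds already present in the partners stand at a bond order of 1.32 for C7-S9, a bond order of 2.34 for C8-C3 and a bond order of 1.21 for S9-O4. Charge has moved as well: partner B has given up 0.05 e of charge at the transition state, and partner A has taken up 0.05 e of charge at the transition state. C7-C8 has made 43% of its change in bond order at the transition state, and O4-C3 has made 16% of its change in bond order. The two forming bonds have made 30% of their change in bond order on average. The blind forecast that the transition state would be central does not hold: the saddle point is early.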